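`Fc1c(F)c(F)c([N:7]=[N+:8]=[N-:3])c(F)c1F.C[C:2]#[C:1]Br>>C[c:2]1[n:7](-c2c(F)c(F)c(F)c(F)c2F)[n:8][n:3][c:1]1Br`

`CC(C)(C)[N:7]=[N+:8]=[N-:3].C[C:2]#[C:1]Br>>CC(C)(C)[n:7]1[n:8][n:3][c:1](Br)[c:2]1C`

The two reactions drawn here belong to one class: read from left to right, each is a 1,3-dipolar cycloaddition of an azide to an alkyne.

The single change between the two structures is the group on N7: the pentafluorophenyl member carries a pentafluorophenyl ring there, and the tert-butyl member carries a tert-butyl group. In the pentafluorophenyl member, one carbon of a benzene ring is bonded directly to N7, and each of the other five ring carbons bears a fluorine atom. In the tert-butyl member, N7 is bonded to a carbon that bears three methyl groups. Apart from that group, each azide is the same chain of three nitrogen atoms, N7, N8 and N3, with N3 at the free end. The alkyne is also the same in both members: a propyne with a triple bond between C1 and C2, bromine on C1 and a methyl group on C2. Two bonds form in each reaction: N7-C2 and N3-C1. The drawing shows no bond breaking. C2-C1, a triple bond in the alkyne, and N8-N3, drawn double in the azide, both end as bonds of the new ring. The varied group sits directly on N7, an atom that gains a bond. Each product is a triazole, a five-membered ring of C2, N7, N8, N3 and C1, with the varied group on N7, the methyl group on the neighbouring C2 and bromine on C1.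

Every barrier below is an electronic energy in the gas phase; a barrier means, for both members, the height above the separated molecules; gaps of 1.0 kcal/mol or less are left uncalled; both levels use one set of geometries, optimised at B3LYP-D3(BJ)/def2-SVP.

The pentafluorophenyl member's barrier stands at 21.2 kcal/mol and the tert-butyl member's at 24.8 kcal/mol at B3LYP/def2-SVP; between the two lies a gap of 3.6 kcal/mol, the pentafluorophenyl member being the lower.

The barriers at B3LYP-D3(BJ)/def2-SVP are 14.1 kcal/mol for the pentafluorophenyl member and 17.6 kcal/mol for the tert-butyl member; the pentafluorophenyl member's is the lower by 3.5 kcal/mol.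

The barriers move by -7.1 kcal/mol for the pentafluorophenyl member and by -7.2 kcal/mol for the tert-butyl member between B3LYP/def2-SVP and B3LYP-D3(BJ)/def2-SVP; the tert-butyl member's barrier less the pentafluorophenyl member's makes a gap of +3.6 kcal/mol before the change and of +3.5 kcal/mol after, a move of 0.1 kcal/mol.

Taking the counted pairs of the class together, 420 pairs of 327 reactions, the median size of a barrier's move is 6.4 kcal/mol, that of a gap's move 0.6 kcal/mol; 1.4 kcal/mol or less is the move of eight gaps in ten; counted over the 213 pairs whose gap is called at B3LYP/def2-SVP: the same order at B3LYP-D3(BJ)/def2-SVP in 163, the other order in 7, too close to call in 43; this pair is one of those counted.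

If a further pair of this class is in question, the gap at B3LYP-D3(BJ)/def2-SVP is usually found within 1.4 kcal/mol of the gap at B3LYP/def2-SVP; against a gap's 0.6 kcal/mol, a barrier's own median move is 6.4 kcal/mol: twice as much or more; these numbers are on the change of level alone, not on how true either level is.

Worked on this pair: a move of 0.1 kcal/mol, within the allowance of 1.4 kcal/mol; and the order stands: the lower barrier is the pentafluorophenyl member's at B3LYP/def2-SVP and at B3LYP-D3(BJ)/def2-SVP.

How often such an estimate holds was counted on some computed cases of the class; for further cases it may hold less often.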